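The question is which bonds change in `COc1ccccc1[C:5]1=[C:3](C)[CH2:4][C:8](=[O:6])[CH2:9]1>>COc1ccccc1[C:5]([C:3](C)=[CH2:4])=[CH2:9].[C-:8]#[O+:6]` and how high the barrier of that step is.

The reactant is a five-membered ring of carbon atoms. C8 is the ketone carbon and carries O6, and its two ring neighbours are the methylene carbons C4 and C9. C3 and C5 are joined by the ring double bond. C3 bears a methyl group and is bonded to C4. C5 bears an aryl ring, with a methoxy group on the carbon next to the point of attachment, and is bonded to C9. Each methylene carbon therefore stands between the ketone carbon and one alkene carbon.

The right side of the reaction holds two molecules. `[CH2:4]=[C:3](C)[C:5](=[CH2:9])c1ccccc1OC` is an open chain of four carbons in the sequence C9, C5, C3, C4, and `[C-:8]#[O+:6]` is carbon monoxide, made of C8 and O6. C8 has left the chain, so C4-C8 breaks and C9-C8 breaks in the same step. No bond forms between atoms that were apart in the reactant. C4-C3 rises to a double bond and C5-C9 rises to a double bond, while C3-C5 drops to a single bond. The chain then carries two double bonds joined through C3-C5, with the methyl group on C3 and the aryl ring on C5. C8-O6 is drawn as a double bond in the ketone and as a triple bond in carbon monoxide, with a formal minus charge on carbon and a formal plus charge on oxygen. The aryl ring, the methoxy group and the methyl group are drawn alike on both sides.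

No structure was relaxed in a solvent: each number there rests on single points at the gas-phase geometries and is set against the gas phase; energies are electronic, at B3LYP-D3(BJ)/def2-SVP, the barrier counted from the minimum at the reactant end of the path; 0.5 kcal/mol or less counts as about the same. For this step the calculation finds a barrier of 55.5 kcal/mol in the gas phase. C8 is the one atom common to the two breaking bonds. For acetonitrile, the conductor-like model raises the barrier by 2.2 kcal/mol; SMD raises it by 4.2 kcal/mol. For toluene, the conductor-like model raises the barrier by 1.2 kcal/mol; SMD raises it by 3.5 kcal/mol. In the conductor-like model the barrier comes out 1.0 kcal/mol higher in acetonitrile than in toluene. The charges are IAO charges. The labelled atoms are the ring carbons C3, C4, C5, C8 and C9 and the carbonyl oxygen O6, and the bonds that change at them are C4-C8 and C9-C8, which break, C4-C3 and C5-C9, which rise to double bonds, C3-C5, which drops to a single bond, and C8-O6, which is drawn as the triple bond of carbon monoxide on the right. At the transition state the labelled atoms bear 0.39 e less charge, signs aside, than at the reactant end of the path. Of every 100 steps computed alike whose labelled atoms bear over 0.10 e less charge, signs aside, at the transition state, acetonitrile in the conductor-like model lowers the barrier in 31, leaves it about the same in 35 and raises it in 34: this step is one of the 34 with the higher barrier; in SMD acetonitrile raises this step's barrier.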